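Notes to self on this step. First, what sits on the reacting atoms. In `Fc1ccc([C:7]#[N+:6][CH2-:1])cc1`, C7 carries the fluorophenyl ring, N6 stands between C7 and the methylene end C1, and as drawn N6 has a positive charge and C1 a negative one. In `C[C:5]#[C:8]c1ccoc1`, C5 carries a methyl group and C8 carries a furyl ring.

The change as drawn: `Fc1ccc([C:7]#[N+:6][CH2-:1])cc1.C[C:5]#[C:8]c1ccoc1>>C[C:5]1=[C:8](c2ccoc2)[C:7](c2ccc(F)cc2)=[N:6][CH2:1]1`.

As drawn, from left to right, this step is a 1,3-dipolar cycloaddition of a nitrile ylide to an alkyne.

Two bonds form, C1-C5 and C7-C8. The product `CC1=C(c2ccoc2)C(c2ccc(F)cc2)=NC1` holds a five-membered ring with one nitrogen in it.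

The forecaster reasoned that the methylene end was a strongly nucleophilic site on a very reactive dipole. The forecaster judged the alkyne only weakly activated by its methyl and furyl groups, and it thought the alkyne carbons open to attack. The forecaster expected the reactive dipole to add readily for those reasons. The forecaster reasoned that two new sigma bonds and a conjugated cyclic imine would replace the pi systems of both partners, and it expected that trade to release energy.

Now for the height of the climb, with the convention fixed first: energies are given in electronic energy at ωB97M-V/def2-TZVP//B3LYP-D3(BJ)/def2-SVP in the gas phase, unless something else is named, and a barrier is counted from the separated molecules. The calculation arrives at a barrier of 10.1 kcal/mol in electronic energy above the separated molecules at ωB97M-V/def2-TZVP//B3LYP-D3(BJ)/def2-SVP in the gas phase. The blind forecast of 10.0 kcal/mol for the barrier in electronic energy above the separated molecules at ωB97M-V/def2-TZVP//B3LYP-D3(BJ)/def2-SVP in the gas phase was 0.1 kcal/mol too low, which counts as a hit.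

Next, the starting point of the count. The two partners also form a complex at the reactant end of the path. The same saddle point carries a barrier of 16.9 kcal/mol in electronic energy above the complex of the two partners at ωB97M-V/def2-TZVP//B3LYP-D3(BJ)/def2-SVP in the gas phase. At the level of the geometries, counted from the complex of the two partners the barrier in electronic energy at B3LYP-D3(BJ)/def2-SVP in the gas phase is 8.8 kcal/mol higher than counted from the separated molecules. One caution: in a basis of this size each partner borrows the other's basis functions once the two are close, which lowers the complex and the transition state by a few kcal/mol against the separated molecules (basis-set superposition).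

Now the level of theory, with the geometries kept. On the geometries optimised at B3LYP-D3(BJ)/def2-SVP, the saddle point's and those of the minima on both sides, the barrier in electronic energy above the separated molecules in the gas phase comes to 7.2 kcal/mol at B3LYP-D3(BJ)/def2-SVP, 14.7 kcal/mol at B3LYP/6-31G(d), 9.7 kcal/mol at M06-2X/6-311+G(d,p), 8.7 kcal/mol at M06-2X/6-31G(d) and 10.1 kcal/mol at ωB97M-V/def2-TZVP. Going level by level, set against B3LYP-D3(BJ)/def2-SVP, B3LYP/6-31G(d)//B3LYP-D3(BJ)/def2-SVP raises the barrier, counted from the separated molecules, by 7.5 kcal/mol, both in electronic energy in the gas phase. In the same way, set against B3LYP-D3(BJ)/def2-SVP, M06-2X/6-311+G(d,p)//B3LYP-D3(BJ)/def2-SVP raises the barrier, counted from the separated molecules, by 2.5 kcal/mol, both in electronic energy in the gas phase. Likewise, set against B3LYP-D3(BJ)/def2-SVP, M06-2X/6-31G(d)//B3LYP-D3(BJ)/def2-SVP raises the barrier, counted from the separated molecules, by 1.5 kcal/mol, both in electronic energy in the gas phase.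

Last, where the step leads. The step ends with a reaction energy in electronic energy between the separate, relaxed molecules of the two sides at ωB97M-V/def2-TZVP//B3LYP-D3(BJ)/def2-SVP in the gas phase that comes to -94.0 kcal/mol. The blind forecast of -70.0 kcal/mol for the reaction energy in electronic energy between the separate, relaxed molecules of the two sides at ωB97M-V/def2-TZVP//B3LYP-D3(BJ)/def2-SVP in the gas phase was 24.0 kcal/mol too high. The path shows a reaction energy in electronic energy between the minima at the two ends of the path at ωB97M-V/def2-TZVP//B3LYP-D3(BJ)/def2-SVP in the gas phase that comes to -87.2 kcal/mol. The calculation also has a reaction energy in electronic energy between the minima at the two ends of the path at B3LYP-D3(BJ)/def2-SVP in the gas phase that comes to -80.4 kcal/mol.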